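Student: In this step, which bond at boron changes first, the one it makes or the one it gives up?

Tutor: Put sharply: does boron take hold of the oxygen before it lets go of its carbon? Start from the drawing: `Fc1c(F)c(F)c([C:3]#[C:7][CH2:9][B:6]2OCCO2)c(F)c1F.[CH2:1]=[O:8]>>Fc1c(F)c(F)c([C:3](=[C:7]=[CH2:9])[CH2:1][O:8][B:6]2OCCO2)c(F)c1F`. As drawn, from left to right, this step is a propargylboration of an aldehyde, in which the far end of the triple bond takes the carbonyl carbon over a ring of six. Partner A is `Fc1c(F)c(F)c([C:3]#[C:7][CH2:9][B:6]2OCCO2)c(F)c1F`, which bears C3, B6, C7 and C9, and partner B is `[CH2:1]=[O:8]`, which bears C1 and O8.

Now read the labels. In partner A, C3 carries a ring with five fluorine atoms and is triply bonded to C7. C7 is joined to the methylene carbon C9, and C9 is joined to B6, which stands in a ring of five atoms together with two oxygen atoms. Partner B is simply C1 double-bonded to O8. Two bonds form, C3-C1 and B6-O8, and one breaks, C9-B6. Meanwhile C3-C7 is drawn triple on the left and double on the right, C7-C9 rises to a double bond, and O8-C1 drops to a single bond.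

How long are the forming and breaking bonds at the saddle point, how far has each come, and what does the step cost?

The optimised structure has 2.22 Å for C3-C1 and 1.53 Å for B6-O8 and 1.76 Å for C9-B6 at the transition state. For scale, partner A begins with C9-B6 at 1.58 Å at the reactant end of the path. The new bonds then reach C3-C1 at 1.53 Å at the product end of the path and B6-O8 at 1.35 Å.

Now a second measure. The bond orders are of Wiberg's kind, in the IAO basis and the charges are IAO charges, at B3LYP-D3(BJ)/def2-SVP. How far has each bond come? B6-O8 has made 62% of its change in bond order at the transition state, while C3-C1 has made 30% of its change in bond order. For the bond being given up, C9-B6 has made 32% of its change in bond order.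

Back to your question. Along the path C9-B6 lags behind B6-O8, and along the path C3-C1 and C9-B6 change together. Where does this saddle point lie on the path? Along the path the bonds change in one stage, and the transition state is central.

Now the energies. Energies are given in free energy (harmonic, 1 atm) at M06-2X/def2-TZVP//B3LYP-D3(BJ)/def2-SVP in the gas phase and a barrier is counted from the complex of the two partners, unless something else is named. What does it cost to bend each partner into shape? The electronic distortion energy of partner A at B3LYP-D3(BJ)/def2-SVP in the gas phase, 42.1 kcal/mol, is larger than that of partner B, 7.7 kcal/mol. Against that stands an electronic interaction energy of -50.2 kcal/mol between the two distorted partners at the transition state at B3LYP-D3(BJ)/def2-SVP in the gas phase.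

How high is the climb? The calculation gives a barrier of 16.0 kcal/mol at M06-2X/def2-TZVP//B3LYP-D3(BJ)/def2-SVP in the gas phase, in free energy (harmonic, 1 atm), above the complex of the two partners.

And where does the step end? It ends with a reaction energy of -32.2 kcal/mol at M06-2X/def2-TZVP//B3LYP-D3(BJ)/def2-SVP in the gas phase, in free energy (harmonic, 1 atm), between the minima at the two ends of the path.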